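`[cH:3]1[cH:5][cH:2][n:6][n:9][cH:1]1.C[C:10]([N+](=O)[O-])=[CH2:4]`

Which bonds have to be made and which broken, among C2-C4, C1-C10 and C4-C10, in `[cH:3]1[cH:5][cH:2][n:6][n:9][cH:1]1.C[C:10]([N+](=O)[O-])=[CH2:4]>>C[C@:10]1([N+](=O)[O-])[C@H:1]2[CH:3]=[CH:5][C@H:2]([N:6]=[N:9]2)[CH2:4]1`?

As drawn, from left to right, this step is a Diels-Alder reaction of an azine with an alkene.

What are the two molecules on the left? `[cH:3]1[cH:5][cH:2][n:6][n:9][cH:1]1` is pyridazine, a six-membered ring of four carbons and two adjacent nitrogens, with the atoms in the order C3, C5, C2, N6, N9, C1. Its partner `[CH2:4]=[C:10](C)[N+](=O)[O-]` is an alkene whose methylene end C4 is doubly bonded to C10.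

What stands on the right? `C[C@@:10]1([N+](=O)[O-])[CH2:4][C@@H:2]2[CH:5]=[CH:3][C@H:1]1[N:9]=[N:6]2` is a single bicyclic molecule. Its bridgeheads are C1 and C2, and three bridges of two atoms each join them: C3 and C5, N6 and N9, C4 and C10.

Which bonds are new and which are gone? C2-C4 forms, and C1-C10 forms. The drawing breaks no bond between two atoms. C4-C10 drops to a single bond. In the ring, N6-N9 rises to a double bond, and C3-C5 rises to a double bond.

What sits at the reacting atoms? C1 and C2 each bear one hydrogen, and C4 bears two. C10 bears no hydrogen: it carries a methyl group and the nitro group.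

Both levels are run on one set of geometries, from B3LYP-D3(BJ)/def2-SVP; all energies are electronic energies in the gas phase; a reaction energy is the difference between the separate, relaxed molecules of the two sides.

For this step the calculation gives a reaction energy of 0.8 kcal/mol at B3LYP/def2-SVP and of -9.0 kcal/mol at B3LYP-D3(BJ)/def2-SVP; that is a shift of -9.8 kcal/mol; so the reaction energy changes sign with the level.

In this class, with 586 steps counted, shifts run from -12.3 kcal/mol to -8.6 kcal/mol in eight cases of ten, with a median of -10.4 kcal/mol; this step is among those counted and lies inside that span.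

For a further step of this class, the class's rule gives that step's reaction energy at B3LYP-D3(BJ)/def2-SVP as the one at B3LYP/def2-SVP less 10.4 kcal/mol, allowing 1.9 kcal/mol, that span's farthest reach from its median; it is the shift's spread that the margin measures: how near either level comes to the true value is another matter.

Worked on this step, 0.8 kcal/mol less 10.4 kcal/mol makes -9.6 kcal/mol, where B3LYP-D3(BJ)/def2-SVP gives -9.0 kcal/mol; the two values lie 0.6 kcal/mol apart, inside the margin.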